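The bonds we have to make and break stand in `CCOC(=O)[C@@:5]1([O:2][C:1](SC)=[S:6])CC[CH2:3]1>>CCOC(=O)[C:5]1=[CH:3]CC1.CS[C:1](=[O:2])[SH:6]`: H3-S6 forms, while H3-C3 and C5-O2 break. As drawn, from left to right, this step is a Chugaev elimination.

Let us read the drawing slowly. On the left, C5 is a carbon of a four-membered ring, and it carries the ester group and O2. O2 is joined to C1, which bears the methylthio group and the doubly bound S6. C3 is the ring neighbour of C5, and H3 is bonded to C3. So H3 has to travel from C3 to S6. C3-C5 rises to a double bond, O2-C1 rises to a double bond, and C1-S6 drops to a single bond. The four-membered ring stays intact and ends up in `CCOC(=O)[C:5]1=[CH:3]CC1`, while H3, S6, C1 and O2 all end up in `CSC(=O)S`.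

We locate the saddle point and the minima on both sides at B3LYP-D3(BJ)/def2-SVP, and each other level is a single point on those geometries. At the saddle point the reacting atoms H3, C3, C5, O2, C1 and S6 form a ring of six atoms. The optimised structure is s-cis: the oxygen of the non-reacting carbonyl group on C5 stands on the same side of its bond to C5 as the forming double bond C3-C5.

Two questions go on the board. How high is this saddle point at each level? And what does a change of level do to the number we quote? For everything that comes next, the level is B3LYP-D3(BJ)/def2-SVP in the gas phase, the energies are given in electronic energy and a barrier is counted from the reactant at its lowest located minimum, unless something else is named.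

We take the shifts one level at a time, beginning with the first single point: in electronic energy in the gas phase, the change from B3LYP-D3(BJ)/def2-SVP to B3LYP/6-31G(d)//B3LYP-D3(BJ)/def2-SVP moves the barrier, counted from the reactant at its lowest located minimum, by 0.1 kcal/mol: the two values count as about the same. Next on the board is the second single point, where in electronic energy in the gas phase, the change from B3LYP-D3(BJ)/def2-SVP to M06-2X/6-311+G(d,p)//B3LYP-D3(BJ)/def2-SVP raises the barrier, counted from the reactant at its lowest located minimum, by 9.5 kcal/mol.

Now the barriers themselves, with the geometry's own level at the head of the list. For this saddle point the calculation gives a barrier that comes to 38.0 kcal/mol above the reactant at its lowest located minimum, in electronic energy at B3LYP-D3(BJ)/def2-SVP in the gas phase. Beside it we write a barrier that comes to 38.1 kcal/mol above the reactant at its lowest located minimum, in electronic energy at B3LYP/6-31G(d)//B3LYP-D3(BJ)/def2-SVP in the gas phase. The third entry for the step is a barrier that comes to 47.5 kcal/mol above the reactant at its lowest located minimum, in electronic energy at M06-2X/6-311+G(d,p)//B3LYP-D3(BJ)/def2-SVP in the gas phase.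

Now the two sides of the equation, taken apart from the saddle point. What lies between them? The calculation puts it at a reaction energy that comes to 20.0 kcal/mol between the separate, relaxed molecules of the two sides, in electronic energy at B3LYP-D3(BJ)/def2-SVP in the gas phase. Beside that stands a reaction energy that comes to 12.1 kcal/mol between the separate, relaxed molecules of the two sides, in electronic energy at B3LYP/6-31G(d)//B3LYP-D3(BJ)/def2-SVP in the gas phase. The final entry on the board is a reaction energy that comes to 20.7 kcal/mol between the separate, relaxed molecules of the two sides, in electronic energy at M06-2X/6-311+G(d,p)//B3LYP-D3(BJ)/def2-SVP in the gas phase.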